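What does the transition state of `CCC[CH2:3][OH:6].N#Cc1cccc([CH:9]=[O:8])c1>>CCC[CH:3]=[O:6].N#Cc1cccc([CH2:9][OH:8])c1` look like, and how high is its barrier?

The forecaster reasoned that a transfer with no metal to organise the two molecules should be demanding. As drawn, from left to right, this step is an uncatalysed transfer of two hydrogens from an alcohol to a carbonyl group. Partner A is `CCC[CH2:3][OH:6]`, which bears H3, C3, H6 and O6, and partner B is `N#Cc1cccc([CH:9]=[O:8])c1`, which bears O8 and C9. Read the drawing with the labels in hand: H3-C3 and O6-H6 break, H3-C9 and H6-O8 form, C3-O6 rises to a double bond and C9-O8 drops to a single bond.

Now follow the reasoning from there, before any number comes in. The forecaster reasoned that the cyano group on the ring would make C9 a better hydride acceptor. It expected that effect to count for the barrier, since the hydride shift should be the demanding part. The forecaster pictured a polarized cyclic passage between the two partners. The forecaster concluded on one figure for the barrier. It reasoned that the loss of conjugation on the aryl side should be roughly offset by relief of the cyano group's pull on the carbonyl, so the step should be close to thermoneutral and the transition state central. It reasoned that the proton should run ahead of the hydride. From that it expected O6-H6 to be stretched at the saddle point and H6-O8 to be already short there.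

Now the calculation, starting with the saddle point itself, which has a single imaginary frequency of 1522i cm-1. Take the hydroxyl hydrogen: the path opens with O6-H6 measuring 0.97 Å at the reactant end of the path, and the saddle point has O6-H6 measuring 1.19 Å at the transition state. The forecast of 1.15 Å for O6-H6 was 0.04 Å too short, which counts as a hit. On the carbonyl side, the path closes with H6-O8 measuring 0.97 Å at the product end of the path, and the saddle point has H6-O8 measuring 1.20 Å at the transition state. The forecast of 1.25 Å for H6-O8 was 0.05 Å too long, which counts as a hit. H3 stands between C3 and C9, with H3-C3 measuring 1.36 Å and H3-C9 measuring 1.35 Å.

Lengths are one measure, and bond orders are another. By bond order is meant the Wiberg bond order in the IAO basis, by charge the IAO charge, at B3LYP-D3(BJ)/def2-SVP. How far have the bonds come? For the two bonds that break, the bond order of H3-C3 at the transition state, 0.45, and that of O6-H6, 0.44, are about the same; for the two that form, the bond order of H3-C9 at the transition state, 0.47, and that of H6-O8, 0.43, are about the same. On average the four forming and breaking bonds stand at 51% of their change in bond order at the transition state. The blind forecast that the transition state would be central holds: the saddle point is central.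

What happens to the charge on each partner? Here partner A has given up 0.24 e of charge at the transition state, and partner B has taken up 0.24 e of charge at the transition state. Which pair of frontier orbitals stands closer? The gap from the HOMO of partner A to the LUMO of partner B at B3LYP-D3(BJ)/def2-SVP, 4.7 eV, is smaller than the gap from the HOMO of partner B to the LUMO of partner A at B3LYP-D3(BJ)/def2-SVP, 9.0 eV.

For the energies, unless the sentence names something else, read every energy as free energy (harmonic, 1 atm) at ωB97M-V/def2-TZVP on geometries from B3LYP-D3(BJ)/def2-SVP in the gas phase and every barrier as measured from the complex of the two partners. The step as a whole comes to a reaction energy of -3.3 kcal/mol between the minima at the two ends of the path, in free energy (harmonic, 1 atm) at ωB97M-V/def2-TZVP//B3LYP-D3(BJ)/def2-SVP in the gas phase. What does it cost to bring the partners into the geometry of the saddle point? The electronic distortion energy of partner A at B3LYP-D3(BJ)/def2-SVP in the gas phase, 49.2 kcal/mol, is larger than that of partner B, 14.4 kcal/mol.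

That leaves the barrier you asked about: on the geometries optimised at B3LYP-D3(BJ)/def2-SVP, the saddle point's and those of the minima on both sides, the barrier in free energy (harmonic, 1 atm) above the complex of the two partners in the gas phase comes to 24.5 kcal/mol at B3LYP-D3(BJ)/def2-SVP, 28.7 kcal/mol at B3LYP/6-31G(d), 30.3 kcal/mol at M06-2X/6-311+G(d,p), 30.4 kcal/mol at M06-2X/6-31G(d) and 30.3 kcal/mol at ωB97M-V/def2-TZVP. The blind forecast of 33.0 kcal/mol for the barrier in free energy (harmonic, 1 atm) above the complex of the two partners at ωB97M-V/def2-TZVP//B3LYP-D3(BJ)/def2-SVP in the gas phase was 2.7 kcal/mol too high.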